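A: Begin with what the forecaster could see. It had the drawn structures, the list of bonds that change, and the level and medium that the answer would refer to. It had no energy, no length and no geometry from any calculation.

B: And the structures themselves?

A: The reactant is `C[C@@H]1[C@H](C)N1C`, a three-membered ring of two carbons and one nitrogen, with a methyl group on each ring atom. The product is `C[C-]1[C@H](C)[NH+]1C`. With labels the step is `C[C@@H]1[N:7](C)[C@@H:5]1C>>C[C@@H]1[NH+:7](C)[C-:5]1C`.

B: So one hydrogen moves between neighbours. C5-H5 breaks and N7-H5 forms. The ring stays closed, N7 is drawn with a positive formal charge and C5 with a negative one.

A: Yes, and H5, C5 and N7 make up a ring of three atoms at the transition state. The forecaster reasoned that the hydrogen would have to cross the edge of the ring in a tight triangle. It thought that C5 had nothing attached that could help it give up a proton. It also argued that the negative charge in the product would have no outlet, and that the methyl groups should make that charge harder to carry.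

B: What did it make of the medium?

A: The forecaster reasoned that the separated charges would get no help from surroundings in the gas phase. It expected the product to lie high above the reactant, and it reasoned that the barrier would have to exceed that gap. It then guessed a barrier from what it thought usual for unassisted proton shifts from carbon to nitrogen.

B: And the look of the saddle point?

A: The forecaster inferred that a climb of that kind should give a late transition state. It expected C5-H5 to be strongly stretched there, and it expected N7-H5 to be already rather short.

B: Now the calculation. Geometry before energy, please.

A: The hydrogen starts with a C5-H5 distance of 1.10 Å at the reactant end of the path. The saddle point shows N7-H5 at 1.21 Å and C5-H5 at 1.36 Å at the transition state. When the transfer is over, the calculation gives an N7-H5 distance of 1.03 Å at the product end of the path.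

B: How far have the bonds changed at that point?

A: A convention is needed here: charges are IAO charges and bond orders are Wiberg bond orders in the IAO basis, at B3LYP-D3(BJ)/def2-SVP. The calculation gives an N7-H5 bond order of 0.49 at the transition state and a C5-H5 bond order of 0.42. On progress, on average the two forming and breaking bonds stand at 57% of their change in bond order. As for the course of the transfer, the path runs in one stage.

B: Does charge build up on the carbon?

A: The calculation starts with C5 with a charge of -0.02 e at the reactant end of the path. At the saddle point it gives C5 with a charge of -0.18 e at the transition state and H5 with a charge of 0.22 e.

B: Then the energies. From where are they counted?

A: For everything that comes now, barriers are counted from the minimum at the reactant end of the path; unless something else is named they are given in electronic energy, in the gas phase, at M06-2X/def2-TZVP//B3LYP-D3(BJ)/def2-SVP. For the product, the calculation gives a reaction energy of 52.8 kcal/mol in electronic energy between the minima at the two ends of the path at M06-2X/def2-TZVP//B3LYP-D3(BJ)/def2-SVP in the gas phase. For the climb, it gives a barrier of 79.7 kcal/mol in electronic energy above the minimum at the reactant end of the path at M06-2X/def2-TZVP//B3LYP-D3(BJ)/def2-SVP in the gas phase.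

B: Does the choice of functional move that number?

A: According to the calculation, the same saddle point gives a barrier in electronic energy above the minimum at the reactant end of the path in the gas phase of 78.9 kcal/mol at B3LYP-D3(BJ)/def2-SVP, 76.9 kcal/mol at ωB97M-V/def2-TZVP and 79.7 kcal/mol at M06-2X/def2-TZVP.

B: Take the guesses one at a time. The forming bond?

A: On that length, the blind forecast of 1.30 Å for N7-H5 at the transition state came out 0.09 Å too long, which counts as a hit.

B: The breaking bond?

A: There, the forecast of 1.42 Å for C5-H5 came out 0.06 Å too long, which counts as a hit.

B: The place of the saddle point on the path?

A: On that point, the blind forecast that the transition state would be late does not hold: this is a central transition state.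

B: And the height?

A: On the height, the blind forecast of 66.0 kcal/mol for the barrier in electronic energy above the minimum at the reactant end of the path at M06-2X/def2-TZVP//B3LYP-D3(BJ)/def2-SVP in the gas phase came out 13.7 kcal/mol too low.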